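`O[C:2](O)=[O:7].C/[CH:8]=[CH:1]\N`

Notes to self on the four-ring closure. The ring in which everything happens has four atoms: C8, C2, O7 and C1. C8 and C1 are the two alkene carbons of `C/[CH:8]=[CH:1]\N`; C8 carries the methyl group and C1 carries the amino group. C2 and O7 are the carbonyl carbon and the carbonyl oxygen of `O[C:2](O)=[O:7]`, and C2 also holds two hydroxyl groups that stay where they are. The whole step is `O[C:2](O)=[O:7].C/[CH:8]=[CH:1]\N>>C[CH:8]1[C:2](O)(O)[O:7][CH:1]1N`.

Reading the drawn structures, four bonds are involved. C8-C2 forms. C1-O7 forms. C1-C8 drops to a single bond, and C2-O7 drops to a single bond. What comes out is `C[CH:8]1[CH:1](N)[O:7][C:2]1(O)O`, a ring of three carbons and one oxygen, with the methyl group on C8, the amino group on C1 and both hydroxyl groups on C2.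

Questions I want settled as I walk along the path. How high is the barrier? Where on the path does the transition state lie? Do the two new bonds of the ring grow side by side, or one after the other?

Conventions, so I do not have to look them up again: bond orders are Wiberg bond orders in the IAO basis. For the energies, energies are given in electronic energy at B3LYP-D3(BJ)/def2-SVP in the gas phase, unless something else is named, and a barrier is counted from the complex of the two partners.

I start near the reactant end and look at the two contacts that have to become ring bonds, the carbon-carbon one and the carbon-oxygen one. The calculation finds that 25% into the stretch of the path in which the bonds change, the electronic energy at B3LYP-D3(BJ)/def2-SVP in the gas phase stands at 45.0 kcal/mol above the complex of the two partners; C8-C2 is 1.95 Å long (bond order 0.35), C1-O7 is 2.63 Å long (0.04).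

Next thing to locate is the top of the profile. According to the calculation, the transition state comes at 46% of the stretch of the path in which the bonds change. For its height the calculation gives a barrier of 52.6 kcal/mol in electronic energy above the complex of the two partners at B3LYP-D3(BJ)/def2-SVP in the gas phase. On the same geometries the second level gives a barrier of 46.1 kcal/mol in electronic energy above the complex of the two partners at ωB97M-V/def2-TZVP//B3LYP-D3(BJ)/def2-SVP in the gas phase.

At that top I want to know which of the two new bonds has come further. The calculation says that C8-C2 is further along than C1-O7 at the transition state. For the sequence over the whole path, along the path C1-O7 lags behind C8-C2. How is that sequence placed on the path itself? For the carbon-carbon bond, C8-C2 is half changed at 32% of the stretch of the path in which the bonds change. For the carbon-oxygen bond, C1-O7 is half changed at 70% of that stretch. Does an intermediate sit between the two events? By the calculation, the path has a single stage.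

What remains is the product end. Things to look at there: the same two ring bonds, with their lengths and bond orders, and where the energy stands once the four-membered ring is closing up. The calculation finds that 98% into the stretch of the path in which the bonds change, the electronic energy at B3LYP-D3(BJ)/def2-SVP in the gas phase stands at 33.4 kcal/mol above the complex of the two partners; C8-C2 is 1.53 Å long (bond order 0.92), C1-O7 is 1.59 Å long (0.76).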